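This discussion starts at the reactant end of the path, where two molecules stand as drawn, each with all its bonds intact: `CC(=O)[C:7](C)=[N+:5]=[N-:4]` and `FC(F)(F)[C:2]#[N:3]`. The reaction that links them is written `CC(=O)[C:7](C)=[N+:5]=[N-:4].FC(F)(F)[C:2]#[N:3]>>CC(=O)[C@@:7]1(C)[N:5]=[N:4][N:3]=[C:2]1C(F)(F)F`. As drawn, from left to right, this step is a 1,3-dipolar cycloaddition of a diazo compound to a cyano group.

In the diazo compound, C7 carries a methyl group and an acetyl group and is double-bonded to N5, which is in turn double-bonded to the terminal atom N4; the formal positive charge sits on N5 and the formal negative charge on N4. In the other molecule, C2 carries the trifluoromethyl group and is triple-bonded to N3. The product holds a ring of five atoms, running C7, N5, N4, N3, C2 and back to C7. Two bonds form, C7-C2 and N4-N3, so the ring closes at both of its new links. The carbon C7 ends up bonded to N5, C2, the methyl group and the acetyl group. C7-N5 drops to a single bond. The triple bond between C2 and N3 is drawn as a double bond in the product, and N5 and N4 are drawn double-bonded on both sides of the arrow.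

What the drawing leaves open is the energy of this passage and the place of its transition state on the way. Unless something else is named, barriers are counted from the complex of the two partners and given in electronic energy, in the gas phase, at B3LYP-D3(BJ)/def2-SVP. The charges are IAO charges and the bond orders are of Wiberg's kind, in the IAO basis.

For C7-C2 and N4-N3, 26% into the stretch of the path in which the bonds change, the electronic energy at B3LYP-D3(BJ)/def2-SVP in the gas phase stands at 14.0 kcal/mol above the complex of the two partners; C7-C2 is 2.28 Å long (bond order 0.19), N4-N3 is 2.42 Å long (0.12).

Where, on the stretch in which C7-C2 and N4-N3 form, does the transition state lie? 45% of the stretch of the path in which the bonds change lies before the transition state.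

How high is the transition state through which C7-C2 and N4-N3 pass? The calculation gives an 18.0 kcal/mol barrier above the complex of the two partners, in electronic energy at B3LYP-D3(BJ)/def2-SVP in the gas phase. Beside it stands a 19.9 kcal/mol barrier above the complex of the two partners, in electronic energy at ωB97M-V/def2-TZVP//B3LYP-D3(BJ)/def2-SVP in the gas phase.

How far have C7-C2 and N4-N3 come at that transition state? The two forming bonds have made 37% of their change in bond order at the transition state, on average: by that measure (under 40% early, over 60% late) it is early; where it lies on the way, in per cent of the stretch, is another measure. The path runs in one stage.

Looking again at C7-C2 and N4-N3, 77% into the stretch of the path in which the bonds change, the electronic energy at B3LYP-D3(BJ)/def2-SVP in the gas phase stands at 6.8 kcal/mol above the complex of the two partners; C7-C2 is 1.60 Å long (bond order 0.87), N4-N3 is 1.90 Å long (0.66).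

At 77% of that stretch the path is not yet at its end: the energy there lies 12.1 kcal/mol above the minimum at the product end of the path. The step carries a reaction energy that comes to -5.3 kcal/mol between the minima at the two ends of the path, in electronic energy at B3LYP-D3(BJ)/def2-SVP in the gas phase.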